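`CC(=O)[C:2]#[N+:7][N-:9]C.C[C:3](c1ncco1)=[O:8]`

An acetyl group sits on C2 of `CC(=O)[C:2]#[N+:7][N-:9]C`, and a methyl group sits on N9 at the other end of the same chain. C3 of `C[C:3](c1ncco1)=[O:8]` carries a methyl group and an oxazole ring, joined through the ring carbon that lies between the ring nitrogen and the ring oxygen. The product side is one molecule, `CC(=O)[C:2]1=[N:7][N:9](C)[C@:3](C)(c2ncco2)[O:8]1`. The step drawn here, read from left to right, is a 1,3-dipolar cycloaddition of a nitrile imine to a carbonyl group.

The first molecule has a chain of three atoms, C2, N7 and N9, with a triple bond from C2 to N7; as drawn, N7 bears the plus charge and N9 the minus charge. The second molecule is a ketone, with C3 double-bonded to O8. The product is a neutral molecule with a new five-membered ring, which runs C2, N7, N9, C3, O8 and back to C2. Two new bonds close that ring: C2-O8 forms between the chain carbon and the carbonyl oxygen, and N9-C3 forms between the methyl-bearing nitrogen and the carbonyl carbon. C2-N7 drops to a double bond, and O8-C3 drops to a single bond. As drawn, no pair of labelled atoms comes apart. The formal charges on N7 and N9 are gone. C3 now carries four different groups, namely the methyl group, the oxazole ring, O8 and N9, and the drawing fixes one configuration there.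

Each reaction energy is taken between the separate, relaxed molecules of the two sides; the two levels differ in how the energy is computed, not in the structures: the geometries are those of B3LYP-D3(BJ)/def2-SVP; all energies are electronic energies in the gas phase. From B3LYP-D3(BJ)/def2-SVP to ωB97M-V/def2-TZVP this step's reaction energy goes from -47.5 kcal/mol to -54.0 kcal/mol: the reaction energy shifts by -6.5 kcal/mol. In this class, with 67 steps counted, the shift has a median of -5.9 kcal/mol, eight of ten from -7.6 kcal/mol to -4.9 kcal/mol; this step is among those counted and lies inside that span. On a further step of the class, the class's rule gives that step's reaction energy at ωB97M-V/def2-TZVP as the one at B3LYP-D3(BJ)/def2-SVP less 5.9 kcal/mol; 1.7 kcal/mol is the margin, that span's farthest reach from its median; such a margin covers the move from one level to the other and says nothing of the error left at the second. This step by the rule: -47.5 kcal/mol less 5.9 kcal/mol comes to -53.4 kcal/mol; at ωB97M-V/def2-TZVP the calculation gives -54.0 kcal/mol, 0.6 kcal/mol away, inside the margin.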